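`C[Si](C)(C)[C:5]1=[CH:3][C@H:1]2[N:4]=[N:9][C@:2]1(C)[N:11]=[N:6]2`

Look at the two carbons that carry the nitrogen bridge, C1 and C2: C2 bears a methyl group, C1 a single hydrogen, and C5, the neighbour of C2, bears the trimethylsilyl group. Here is the step you will follow: `C[Si](C)(C)[C:5]1=[CH:3][C@H:1]2[N:4]=[N:9][C@:2]1(C)[N:11]=[N:6]2>>C[Si](C)(C)[c:5]1[c:2](C)[n:9][n:4][cH:1][cH:3]1.[N:6]#[N:11]`. As drawn, from left to right, this step is a retro-Diels-Alder loss of dinitrogen from the bicyclic adduct of an azine and an alkyne.

Which bonds have to go? C2-N11 and N6-C1 break, and N6 and N11 leave as dinitrogen. Six ring atoms remain: C1, C3, C5, C2, N9 and N4.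

What would you predict from these structures alone? One would expect both carbon-nitrogen bonds to go in one motion. The forecaster reasoned that the six remaining atoms should already hold the electrons for an aromatic ring. It thought the methyl group on C2 should steady the partial positive character there. It judged the trimethylsilyl group to be a help as well, releasing electrons into the new ring. The forecaster pictured an early transition state with aromatic character already developing. It expected the barrier to stay under those of steps with no such gain. The forecaster reasoned that a new nitrogen-nitrogen triple bond and an aromatic ring should form together. It expected the reaction to run strongly downhill.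

So how high is the climb? What follows is electronic energy at ωB97M-V/def2-TZVP on geometries from B3LYP-D3(BJ)/def2-SVP in the gas phase, with each barrier counted from the reactant at its lowest located minimum, wherever nothing else is named. The saddle point stands at a 2.1 kcal/mol barrier at ωB97M-V/def2-TZVP//B3LYP-D3(BJ)/def2-SVP in the gas phase, in electronic energy, above the reactant at its lowest located minimum. On the height of that climb, the blind forecast of 8.0 kcal/mol for the barrier in electronic energy above the reactant at its lowest located minimum at ωB97M-V/def2-TZVP//B3LYP-D3(BJ)/def2-SVP in the gas phase came out 5.9 kcal/mol too high.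

But which number do you mean by "the barrier"? Put in zero-point energy and you have a 1.4 kcal/mol barrier at ωB97M-V/def2-TZVP//B3LYP-D3(BJ)/def2-SVP in the gas phase, in electronic energy with zero-point energy, above the reactant at its lowest located minimum. Enthalpy gives a 1.3 kcal/mol barrier at ωB97M-V/def2-TZVP//B3LYP-D3(BJ)/def2-SVP in the gas phase, in enthalpy, above the reactant at its lowest located minimum. Harmonic free energy comes to a 1.2 kcal/mol barrier at ωB97M-V/def2-TZVP//B3LYP-D3(BJ)/def2-SVP in the gas phase, in free energy (harmonic, 1 atm), above the reactant at its lowest located minimum. Switch its standard state and you have a 1.2 kcal/mol barrier at ωB97M-V/def2-TZVP//B3LYP-D3(BJ)/def2-SVP in the gas phase, in free energy (harmonic, 1 M), above the reactant at its lowest located minimum.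

What about the soft vibrations? The treatment of low modes after Grimme places each vibration's entropy between that of a harmonic oscillator and that of a free rotor, the softer the vibration the closer to the rotor, while zero-point energy and enthalpy stay harmonic. With it you find a 1.3 kcal/mol barrier at ωB97M-V/def2-TZVP//B3LYP-D3(BJ)/def2-SVP in the gas phase, in free energy (low modes after Grimme, 1 atm), above the reactant at its lowest located minimum. Its partner at the other standard state is a 1.3 kcal/mol barrier at ωB97M-V/def2-TZVP//B3LYP-D3(BJ)/def2-SVP in the gas phase, in free energy (low modes after Grimme, 1 M), above the reactant at its lowest located minimum.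

Now keep the geometries and vary the method. The barrier in electronic energy above the reactant at its lowest located minimum in the gas phase, always with the saddle point and the minima on both sides as optimised at B3LYP-D3(BJ)/def2-SVP, comes to 1.3 kcal/mol at B3LYP-D3(BJ)/def2-SVP, 1.2 kcal/mol at B3LYP/6-31G(d), 1.2 kcal/mol at B3LYP-D3(BJ)/6-31G(d) and 2.1 kcal/mol at ωB97M-V/def2-TZVP. Set against B3LYP-D3(BJ)/def2-SVP, B3LYP/6-31G(d)//B3LYP-D3(BJ)/def2-SVP moves the barrier, counted from the reactant at its lowest located minimum, by 0.1 kcal/mol: the two values count as about the same; both barriers are in electronic energy in the gas phase. Set against B3LYP-D3(BJ)/def2-SVP, B3LYP-D3(BJ)/6-31G(d)//B3LYP-D3(BJ)/def2-SVP moves the barrier, counted from the reactant at its lowest located minimum, by 0.1 kcal/mol: the two values count as about the same; both barriers are in electronic energy in the gas phase.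

Where does the step lead? The path has a -60.5 kcal/mol reaction energy at ωB97M-V/def2-TZVP//B3LYP-D3(BJ)/def2-SVP in the gas phase, in electronic energy, between the minima at the two ends of the path. The same path shows a -59.3 kcal/mol reaction energy at B3LYP-D3(BJ)/def2-SVP in the gas phase, in electronic energy, between the minima at the two ends of the path. The separated molecules give a -58.2 kcal/mol reaction energy at ωB97M-V/def2-TZVP//B3LYP-D3(BJ)/def2-SVP in the gas phase, in electronic energy, between the separate, relaxed molecules of the two sides. The blind forecast of -62.0 kcal/mol for the reaction energy in electronic energy between the separate, relaxed molecules of the two sides at ωB97M-V/def2-TZVP//B3LYP-D3(BJ)/def2-SVP in the gas phase came out 3.8 kcal/mol too low.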